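In the ring opening `CCO[C:8]1=[CH:6][CH:3]=[CH:1][C:7](C)(C)[S:2]1>>CCO[C:8](/[CH:6]=[CH:3]\[CH:1]=[C:7](C)C)=[S:2]`, S2-C7 breaks, and no bond forms between atoms that were apart. The drawing also rewrites the chain between sulfur and C7: S2-C8 rises to a double bond, C6-C8 drops to a single bond, C3-C6 rises to a double bond, C1-C3 drops to a single bond and C7-C1 rises to a double bond. C7 bears two methyl groups, and C8 bears the ethoxy group, which stays on it in the product. The second reaction opens the same ring and differs in that one group: `C[C:7]1(C)[CH:1]=[CH:3][CH:6]=[C:8](C(=O)C(F)(F)F)[S:2]1` has a trifluoroacetyl group on C8 where `CCO[C:8]1=[CH:6][CH:3]=[CH:1][C:7](C)(C)[S:2]1` has the ethoxy group. C8 is neither end of the breaking bond. It stands next to one end, directly bonded to S2, and it is itself an end of S2-C8. What does this one exchange on C8 do to the barrier? What happens at the transition state of each member, and where does each step end? The setting, unless another is named: electronic energy, ωB97M-V/def2-TZVP//B3LYP-D3(BJ)/def2-SVP, the gas phase, with a barrier measured from the reactant at its lowest located minimum. In the calculation, from the ethoxy member to the trifluoroacetyl member the barrier in electronic energy above the reactant at its lowest located minimum at ωB97M-V/def2-TZVP//B3LYP-D3(BJ)/def2-SVP in the gas phase goes up by 7.5 kcal/mol, from 25.4 kcal/mol to 32.9 kcal/mol. Within the geometry optimisation itself, the barrier in electronic energy above the reactant at its lowest located minimum at B3LYP-D3(BJ)/def2-SVP in the gas phase for the ethoxy member, 16.4 kcal/mol, is lower than that for the trifluoroacetyl member, 25.5 kcal/mol. The saddle points come next. The bond orders are of Wiberg's kind, in the IAO basis, at B3LYP-D3(BJ)/def2-SVP. The changed group stands one bond away from S2. The bond to ask about is S2-C7: how far has it come at each transition state? At the two saddle points, the share of its change in bond order that S2-C7 has made at the transition state of the ethoxy member, 60%, is smaller than that at the transition state of the trifluoroacetyl member, 76%. On the path as a whole, the transition state is late in both members. The end of each step remains. For the open chains set against their rings, the reaction energy in electronic energy between the reactant and the product, each at its lowest located minimum at ωB97M-V/def2-TZVP//B3LYP-D3(BJ)/def2-SVP in the gas phase for the ethoxy member, 5.5 kcal/mol, is lower than that for the trifluoroacetyl member, 23.7 kcal/mol. How does the barrier sit beside the share of its change in bond order that S2-C7 has made?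

In this pair the lower barrier in electronic energy above the reactant at its lowest located minimum at ωB97M-V/def2-TZVP//B3LYP-D3(BJ)/def2-SVP in the gas phase goes with the smaller share of its change in bond order that S2-C7 has made at the transition state.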